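Start with the reaction as drawn, and read the groups on its reacting atoms as you go: `O=[S@@:8]1[CH2:3][C:6](c2ncco2)=[CH:7][CH2:4][O:1]1>>O=[S:8]=[O:1].c1coc([C:6](=[CH2:3])[CH:7]=[CH2:4])n1`. As drawn, from left to right, this step is a retro-hetero-Diels-Alder loss of sulfur dioxide from a sultine to a diene. What do you see on the left? One molecule, `O=[S@@:8]1[CH2:3][C:6](c2ncco2)=[CH:7][CH2:4][O:1]1`, a six-membered ring that runs S8, C3, C6, C7, C4, O1 and back to S8. S8 also carries an exocyclic oxygen, and it is a stereocentre as drawn. C3 and C4 are methylene carbons: C3 is bonded to sulfur, C4 to the ring oxygen O1. What sits next to them? C6 and C7 share the ring's double bond; C7 carries one hydrogen, and C6 carries an oxazole ring, joined through the carbon between that ring's nitrogen and oxygen. And on the right? Two molecules: sulfur dioxide, `O=[S:8]=[O:1]`, built from S8, O1 and the exocyclic oxygen, and the diene `[CH2:4]=[CH:7][C:6](=[CH2:3])c1ncco1`, with the oxazole ring on C6. Which bonds are gone? C3-S8 and C4-O1 break, and with them the ring opens. Which are new? No pair of atoms gains a bond it lacked; the change lies between partners already joined. C3-C6 rises to a double bond, C7-C4 rises to a double bond, O1-S8 rises to a double bond, and C6-C7 drops to a single bond. All energies are electronic energies in the gas phase; one set of geometries, optimised at B3LYP-D3(BJ)/def2-SVP, serves both levels; each reaction energy is taken between the separate, relaxed molecules of the two sides. At B3LYP-D3(BJ)/def2-SVP this step's reaction energy is 18.1 kcal/mol; at ωB97M-V/def2-TZVP it is 12.4 kcal/mol: a shift of -5.7 kcal/mol. In this class, with 326 steps counted, the same change of level shifts the reaction energy by -5.8 kcal/mol in the median, by -6.9 kcal/mol to -4.1 kcal/mol in eight of ten; this step, one of those counted, lies inside that span. Given a further step of the class, take 5.8 kcal/mol off its reaction energy at B3LYP-D3(BJ)/def2-SVP to estimate the one at ωB97M-V/def2-TZVP, give or take 1.7 kcal/mol, as far as that span reaches from the median; it is the shift's spread that the margin measures: how near either level comes to the true value is another matter. Applied to this step, the rule turns 18.1 kcal/mol into 12.3 kcal/mol (less 5.8 kcal/mol); the calculation at ωB97M-V/def2-TZVP has 12.4 kcal/mol, a gap of 0.1 kcal/mol, inside the margin.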